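`C[N+:5](C)([C@@H:6](c1ccccc1)[CH:3]=[CH2:4])[O-:9]`

One bond has to be made, C4-O9, and one has to be broken, C6-N5, in this reaction: `C[N+:5](C)([C@@H:6](c1ccccc1)[CH:3]=[CH2:4])[O-:9]>>C[N:5](C)[O:9][CH2:4]/[CH:3]=[CH:6]/c1ccccc1`. As drawn, from left to right, this step is a [2,3]-Meisenheimer rearrangement of an allylic amine oxide. The reactant `[CH2:4]=[CH:3][C@H:6](c1ccccc1)[N+:5](C)(C)[O-:9]` is neutral overall but carries two formal charges: plus on N5 and minus on O9, which is bonded to N5 alone. N5 also bears two methyl groups and C6. C6 is a drawn stereocentre, carrying a hydrogen, a phenyl ring and a vinyl group, with C3 as the inner carbon of that group and C4 as its methylene end. Reading along the reactant, O9, N5, C6, C3 and C4 make a chain of five atoms, and the new bond joins the two ends of that chain. The product `C[N:5](C)[O:9][CH2:4]/[CH:3]=[CH:6]/c1ccccc1` has no formal charges. Its O9 is bonded to N5 and to C4, and its N5 carries the two methyl groups and O9. C4-C3 drops to a single bond, leaving C4 as a methylene group on oxygen. C3-C6 rises to a double bond, drawn trans, with the phenyl ring on C6. The product has no stereocentre.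
Electronic energies in the gas phase are used throughout; both levels are run on one set of geometries, from B3LYP-D3(BJ)/def2-SVP; a reaction energy is the difference between the reactant and the product, each at its lowest located minimum. From B3LYP-D3(BJ)/def2-SVP to B3LYP-D3(BJ)/def2-TZVP this step's reaction energy goes from -18.4 kcal/mol to -15.8 kcal/mol; the shift is +2.6 kcal/mol. Among the 91 steps counted for this class, the median shift is +3.5 kcal/mol, with eight of ten between +2.6 kcal/mol and +4.5 kcal/mol; this step is among those counted and lies at the lower end of that span. For a further step of this class, the reaction energy at B3LYP-D3(BJ)/def2-TZVP is estimated as the one at B3LYP-D3(BJ)/def2-SVP plus 3.5 kcal/mol, with a margin of 1.0 kcal/mol, as far as that span reaches from the median; the margin is on the shift between the two levels alone, not on how accurate either level is. This step by the rule: -18.4 kcal/mol plus 3.5 kcal/mol comes to -14.9 kcal/mol, against -15.8 kcal/mol at B3LYP-D3(BJ)/def2-TZVP, 0.9 kcal/mol away, inside the margin; the rule aside, 2.6 kcal/mol separates the value at B3LYP-D3(BJ)/def2-SVP from the value at B3LYP-D3(BJ)/def2-TZVP.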